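`FC(F)(F)[C@@H:7]([O:5][CH:4]=[CH2:9])[CH:3]=[CH2:1]`

Let us start with what has to be made and what has to be broken. C9-C1 forms, joining the two methylene ends. O5-C7 breaks, and that frees the carbon that carries the trifluoromethyl group from the oxygen. We draw the whole step on the board as `FC(F)(F)[C@@H:7]([O:5][CH:4]=[CH2:9])[CH:3]=[CH2:1]>>FC(F)(F)/[CH:7]=[CH:3]/[CH2:1][CH2:9][CH:4]=[O:5]`.

Now we walk round the drawn structures. In `FC(F)(F)[C@@H:7]([O:5][CH:4]=[CH2:9])[CH:3]=[CH2:1]` the oxygen O5 links a vinyl group, C4 and C9, to the carbon C7, and C7 also bears the vinyl group made of C3 and C1. In `FC(F)(F)/[CH:7]=[CH:3]/[CH2:1][CH2:9][CH:4]=[O:5]` the chain runs from the aldehyde at C4 through C9 and C1 to the alkene. C4-O5 rises to a double bond, and C7-C3 rises to a double bond. C9-C4 drops to a single bond, and C3-C1 drops to a single bond. So six bonds change, and the six labelled atoms are the ones that carry them. At the saddle point these reacting atoms form a ring of six atoms, and its shape is a boat.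

The geometries come from B3LYP-D3(BJ)/def2-SVP in the gas phase: the saddle point and the minima on either side of it were optimised there, and each further level is a single point on those structures.

What do we want to know? How high is the climb to this boat at the geometry's own level? What do the other functionals give for it? How much energy does the step release at each of them? And how much does the barrier move from one level to another?

We need a convention for energies, so we fix it: unless something else is named, an energy here is an electronic energy at B3LYP-D3(BJ)/def2-SVP in the gas phase, and a barrier is counted from the reactant at its lowest located minimum.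

We take the barriers as a group, and with the saddle point and the minima on both sides kept as optimised at B3LYP-D3(BJ)/def2-SVP, the barrier in electronic energy above the reactant at its lowest located minimum in the gas phase comes to 32.4 kcal/mol at B3LYP/def2-SVP, 40.2 kcal/mol at M06-2X/def2-SVP, 39.0 kcal/mol at ωB97M-V/def2-SVP and 30.8 kcal/mol at B3LYP-D3(BJ)/def2-SVP.

Next we turn to the reaction energies, starting with the geometry's own level, where the calculation gives a reaction energy of -20.1 kcal/mol in electronic energy between the separate, relaxed molecules of the two sides at B3LYP-D3(BJ)/def2-SVP in the gas phase. With the dispersion term left off we find a reaction energy of -21.3 kcal/mol in electronic energy between the separate, relaxed molecules of the two sides at B3LYP/def2-SVP//B3LYP-D3(BJ)/def2-SVP in the gas phase. The next functional on our board yields a reaction energy of -17.5 kcal/mol in electronic energy between the separate, relaxed molecules of the two sides at M06-2X/def2-SVP//B3LYP-D3(BJ)/def2-SVP in the gas phase. The remaining one returns a reaction energy of -20.1 kcal/mol in electronic energy between the separate, relaxed molecules of the two sides at ωB97M-V/def2-SVP//B3LYP-D3(BJ)/def2-SVP in the gas phase.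

Now the shifts of the barrier against the geometry's own level, keeping our order. According to the calculation, going from B3LYP-D3(BJ)/def2-SVP to B3LYP/def2-SVP//B3LYP-D3(BJ)/def2-SVP, in electronic energy in the gas phase, raises the barrier, counted from the reactant at its lowest located minimum, by 1.5 kcal/mol. Moving along the board, going from B3LYP-D3(BJ)/def2-SVP to M06-2X/def2-SVP//B3LYP-D3(BJ)/def2-SVP, in electronic energy in the gas phase, raises the barrier, counted from the reactant at its lowest located minimum, by 9.4 kcal/mol. And for the remaining functional, going from B3LYP-D3(BJ)/def2-SVP to ωB97M-V/def2-SVP//B3LYP-D3(BJ)/def2-SVP, in electronic energy in the gas phase, raises the barrier, counted from the reactant at its lowest located minimum, by 8.2 kcal/mol.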